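Notes to self on the chloro-diene plus nitroalkene cycloaddition, four rival paths. What they share comes before anything else. The diene is `Cl[C:6]([CH:7]=[CH2:4])=[CH2:8]`: chlorine on C6, with C8 as the methylene end next to C6 and C4 as the methylene end next to C7. The alkene is `O=[N+]([O-])[CH:1]=[CH2:5]`: the nitro group on C1, and C5 as the plain methylene end. In every path two new carbon-carbon bonds close a six-membered ring. C4-C7 and C6-C8 each drop to a single bond, the alkene's C1-C5 bond drops to a single bond as well, and C7-C6 rises to a double bond. The reacting atoms form a ring of six atoms at each transition state.

Now the fork. It lies in which end of the alkene meets which end of the diene. On the two meta paths the new bonds are C4-C5 and C8-C1, which gives `O=[N+]([O-])[C@H:1]1[CH2:5][CH2:4][CH:7]=[C:6](Cl)[CH2:8]1` by the endo approach and `O=[N+]([O-])[C@@H:1]1[CH2:5][CH2:4][CH:7]=[C:6](Cl)[CH2:8]1` by the exo approach. On the two para paths the new bonds are C4-C1 and C8-C5, which gives `O=[N+]([O-])[C@@H:1]1[CH2:4][CH:7]=[C:6](Cl)[CH2:8][CH2:5]1` by the endo approach and `O=[N+]([O-])[C@H:1]1[CH2:4][CH:7]=[C:6](Cl)[CH2:8][CH2:5]1` by the exo approach. Within each pair the products are drawn as mirror images, but the configuration shown at C1 is arbitrary, as each path gives both enantiomers.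

Open questions for later: How far apart are the two forming bonds at each saddle point? Which of them has come further? How high is each barrier from the common zero, and how wide is the spread over the four?

Conventions for anything about bond progress: charges are IAO charges and bond orders are Wiberg bond orders in the IAO basis, at B3LYP-D3(BJ)/def2-SVP. One fact covers the whole set: the transition state is early in all four paths.

Endo meta. In the optimised structure, C4-C5 at the transition state of the endo meta path, 2.16 Å, is shorter than C8-C1, 2.39 Å.

Endo para. Here the nitro-bearing C1 meets C4, and C4-C1 at the transition state of the endo para path, 2.47 Å, is longer than C8-C5, 2.11 Å. On progress, at the transition state of the endo para path, C8-C5 is further along than C4-C1.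

Exo para. Same bonds as the path just above, and C8-C5 at the transition state of the exo para path, 2.08 Å, is shorter than C4-C1, 2.50 Å. Again on progress, at the transition state of the exo para path, C4-C1 is less advanced than C8-C5.

Exo meta. Same bonds as endo meta, and C8-C1 at the transition state of the exo meta path, 2.41 Å, is longer than C4-C5, 2.13 Å.

Something I can read straight from the labels: in all four saddle points the bond to C5, the unsubstituted end of the alkene, is one of the pair, and the bond to C1 is the other. The lengths above say which is which in each case.

Energies next. Convention: what follows is electronic energy at ωB97M-V/def2-TZVP on geometries from B3LYP-D3(BJ)/def2-SVP in the gas phase wherever nothing else is named, with each barrier counted from the separated molecules. The endo meta path has a 16.6 kcal/mol barrier in electronic energy above the separated molecules at ωB97M-V/def2-TZVP//B3LYP-D3(BJ)/def2-SVP in the gas phase on the endo meta path. The endo para path comes to a 15.5 kcal/mol barrier in electronic energy above the separated molecules at ωB97M-V/def2-TZVP//B3LYP-D3(BJ)/def2-SVP in the gas phase on the endo para path. The exo para path shows a 15.3 kcal/mol barrier in electronic energy above the separated molecules at ωB97M-V/def2-TZVP//B3LYP-D3(BJ)/def2-SVP in the gas phase on the exo para path. The exo meta path has a 16.3 kcal/mol barrier in electronic energy above the separated molecules at ωB97M-V/def2-TZVP//B3LYP-D3(BJ)/def2-SVP in the gas phase on the exo meta path. Over the four members the calculation finds a range of 1.3 kcal/mol between the lowest and the highest value of the barrier in electronic energy above the separated molecules at ωB97M-V/def2-TZVP//B3LYP-D3(BJ)/def2-SVP in the gas phase in the series.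

Pairwise, for my own reference. Across the regiochemistry and the approach at once, from the endo meta path to the exo para path the barrier in electronic energy above the separated molecules at ωB97M-V/def2-TZVP//B3LYP-D3(BJ)/def2-SVP in the gas phase goes down by 1.3 kcal/mol, from 16.6 kcal/mol to 15.3 kcal/mol. Staying exo and changing only the regiochemistry, the barrier in electronic energy above the separated molecules at ωB97M-V/def2-TZVP//B3LYP-D3(BJ)/def2-SVP in the gas phase of the exo para path and that of the exo meta path lie 0.9 kcal/mol apart, which counts as about the same. Within the meta pair, the barrier in electronic energy above the separated molecules at ωB97M-V/def2-TZVP//B3LYP-D3(BJ)/def2-SVP in the gas phase on the exo meta path, 16.3 kcal/mol, and that on the endo meta path, 16.6 kcal/mol, are about the same.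

What about the product side? The four reaction energies line up like this, in rising order of the reaction energy in electronic energy between the separate, relaxed molecules of the two sides at ωB97M-V/def2-TZVP//B3LYP-D3(BJ)/def2-SVP in the gas phase: the endo para path, -51.6 kcal/mol, and the exo para path, -51.6 kcal/mol, and the endo meta path, -51.3 kcal/mol, and the exo meta path, -51.3 kcal/mol, about the same.

Last, the two para paths against each other: the barrier in electronic energy above the separated molecules at ωB97M-V/def2-TZVP//B3LYP-D3(BJ)/def2-SVP in the gas phase of the exo para path and that of the endo para path lie 0.2 kcal/mol apart, which counts as about the same. As for the verdict, the exo para path and the endo para path lie too close to name a winner.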